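`C[N:8](C)[C@:4](C)(N)[C@@H:7](C)[NH2:1]`

C4-N8 and C7-N1 have to break and C4-N1 and C7-N8 have to form in the reaction `C[N:8](C)[C@:4](C)(N)[C@@H:7](C)[NH2:1]>>C[N:8](C)[C@@H:7](C)[C:4](C)(N)[NH2:1]`. In the reactant, C4 carries a methyl group, an amino group and the dimethylamino group, whose nitrogen is N8, and its neighbour C7 carries a methyl group, a hydrogen and the amino group whose nitrogen is N1. On the product side N1 and N8 have traded places: N1 stands on C4, which then carries two amino groups, and N8 stands on C7, which keeps its methyl group and its hydrogen. The two carbons are bonded to each other on both sides of the arrow. At the transition state the reacting atoms C4, C7, N1 and N8 form a ring of four atoms. The drawing leaves open how high that transition state stands, where it lies along the path, and in what order the four bonds change.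

Throughout this discussion, energies are given in electronic energy at B3LYP-D3(BJ)/def2-SVP in the gas phase, unless something else is named, and a barrier is counted from the minimum at the reactant end of the path. For the bonds, the charges are IAO charges and the bond orders are of Wiberg's kind, in the IAO basis. Start with the atoms N1 and N8 and the bonds that have to break, C4-N8 and C7-N1. In the calculation, 1% into the stretch of the path in which the bonds change, the electronic energy at B3LYP-D3(BJ)/def2-SVP in the gas phase stands at 23.8 kcal/mol above the minimum at the reactant end of the path; C4-N1 is 2.43 Å long (bond order 0.02), C7-N8 is 2.55 Å long (0.01), C4-N8 is 1.78 Å long (0.77), C7-N1 is 1.47 Å long (1.00).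

Where does the transition state lie? The transition state lies at 55% of the stretch of the path in which the bonds change. Judged by how far the bond changes have come at the transition state, 50% on average (under 40% early, over 60% late), the transition state is central; the per cent of the stretch says where it lies on the way, which is another measure. How high does the path reach at that point? The calculation gives a barrier in electronic energy above the minimum at the reactant end of the path at B3LYP-D3(BJ)/def2-SVP in the gas phase that comes to 89.3 kcal/mol. Beside it stands a barrier in electronic energy above the minimum at the reactant end of the path at ωB97M-V/def2-TZVP//B3LYP-D3(BJ)/def2-SVP in the gas phase that comes to 96.0 kcal/mol.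

Do the four bonds change together or one after the other? Along the path C4-N8 changes before C7-N1, and along the path C4-N1 lags behind C7-N1. Likewise, along the path C4-N8 changes before C7-N8, and along the path C4-N1 lags behind C4-N8. By position on the stretch, C4-N8 is half changed at 31% of the stretch of the path in which the bonds change, and C7-N1 is half changed at 50% of that stretch. For the new bonds, C7-N8 is half changed at 63% of that stretch, and C4-N1 is half changed at 72% of that stretch. The path runs in one stage. How do the two bonds at C4 stand at the transition state? At the transition state, C4-N1 is less advanced than C4-N8.

Now take C4-N1 and C7-N8, the bonds that have to form. Then, 98% into the stretch of the path in which the bonds change, the electronic energy at B3LYP-D3(BJ)/def2-SVP in the gas phase stands at 26.4 kcal/mol above the minimum at the reactant end of the path; C4-N1 is 1.79 Å long (bond order 0.81), C7-N8 is 1.58 Å long (0.93), C4-N8 is 2.44 Å long (0.02), C7-N1 is 2.50 Å long (0.02). At 98% of that stretch the path is not yet at its end: the energy there lies 29.6 kcal/mol above the minimum at the product end of the path. The step comes with a reaction energy in electronic energy between the minima at the two ends of the path at B3LYP-D3(BJ)/def2-SVP in the gas phase that comes to -3.2 kcal/mol.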